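I start with what sits on the reacting atoms. The step as drawn is `O=[C:5]1[C@@H:2]2C[C@@H](C3CC3)[C@@H:9]([CH:7]=[CH:8]2)[O:6]1>>O=[C:5]=[O:6].C1CC1[C@@H]1C[CH:2]=[CH:8][CH:7]=[CH:9]1`. C5 is the carbonyl carbon, bonded to O6 and to C2. O6 sits on C9. C9 is next to the ring carbon that bears the cyclopropyl group. A methylene links that carbon to C2. C7 and C8 are the alkene carbons, C7 on C9 and C8 on C2.

Now I read the changes. C2-C5 breaks and C9-O6 breaks. O6-C5 rises to a double bond. C2-C8 and C7-C9 each rise to a double bond. C8-C7 drops to a single bond. So carbon dioxide leaves, and a cyclohexadiene stays with the cyclopropyl group on a saturated carbon.

The step drawn here, read from left to right, is a retro-Diels-Alder loss of carbon dioxide from the bicyclic adduct of a 2-pyrone and an alkene.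

What would one expect from the structures alone? The forecaster pictured six electrons moving in a cyclic array. It reasoned that the step should be allowed and nearly synchronous. The forecaster judged the cyclopropyl group a spectator. It argued that the polar bond to O6 should be weaker than a carbon-carbon bond. The forecaster expected the cost of the climb to come from stretching two sigma bonds. For the balance of the step, it reasoned that carbon dioxide and a conjugated diene should outweigh the two lost sigma bonds. It expected the products to lie below the reactant in electronic energy.

I need a scale now. Here the level is ωB97M-V/def2-TZVP//B3LYP-D3(BJ)/def2-SVP in the gas phase, energies are told in electronic energy and a barrier is measured from the reactant at its lowest located minimum, save where something else is named.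

I take the bare electronic energy first. The calculation places the saddle point at a barrier of 38.7 kcal/mol at ωB97M-V/def2-TZVP//B3LYP-D3(BJ)/def2-SVP in the gas phase, in electronic energy, above the reactant at its lowest located minimum.

The blind forecast of 34.0 kcal/mol for the barrier in electronic energy above the reactant at its lowest located minimum at ωB97M-V/def2-TZVP//B3LYP-D3(BJ)/def2-SVP in the gas phase turned out 4.7 kcal/mol too low.

Next I bring in the zero-point term. That version of the climb is a barrier of 36.1 kcal/mol at ωB97M-V/def2-TZVP//B3LYP-D3(BJ)/def2-SVP in the gas phase, in electronic energy with zero-point energy, above the reactant at its lowest located minimum.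

The enthalpy of activation is the enthalpy of the saddle point minus that of the reactant, the heat that must go in at constant pressure to reach it. I write down a barrier of 36.6 kcal/mol at ωB97M-V/def2-TZVP//B3LYP-D3(BJ)/def2-SVP in the gas phase, in enthalpy, above the reactant at its lowest located minimum.

Free energy is my next stop. The harmonic treatment has a barrier of 35.5 kcal/mol at ωB97M-V/def2-TZVP//B3LYP-D3(BJ)/def2-SVP in the gas phase, in free energy (harmonic, 1 atm), above the reactant at its lowest located minimum.

Then I treat the low modes differently. Computed that way, the step shows a barrier of 35.7 kcal/mol at ωB97M-V/def2-TZVP//B3LYP-D3(BJ)/def2-SVP in the gas phase, in free energy (low modes after Grimme, 1 atm), above the reactant at its lowest located minimum.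

I change the standard state. The harmonic figure is now a barrier of 35.5 kcal/mol at ωB97M-V/def2-TZVP//B3LYP-D3(BJ)/def2-SVP in the gas phase, in free energy (harmonic, 1 M), above the reactant at its lowest located minimum. With the low modes treated, I note a barrier of 35.7 kcal/mol at ωB97M-V/def2-TZVP//B3LYP-D3(BJ)/def2-SVP in the gas phase, in free energy (low modes after Grimme, 1 M), above the reactant at its lowest located minimum.

What about the starting point of the count? It can also sit on the path itself. From there the calculation has a barrier of 38.7 kcal/mol at ωB97M-V/def2-TZVP//B3LYP-D3(BJ)/def2-SVP in the gas phase, in electronic energy, above the minimum at the reactant end of the path.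

Now I follow the step to its end. The path has a -3.9 kcal/mol reaction energy at ωB97M-V/def2-TZVP//B3LYP-D3(BJ)/def2-SVP in the gas phase, in electronic energy, between the minima at the two ends of the path.

It also has a -6.9 kcal/mol reaction energy at B3LYP-D3(BJ)/def2-SVP in the gas phase, in electronic energy, between the minima at the two ends of the path.

The molecules show a -0.8 kcal/mol reaction energy at ωB97M-V/def2-TZVP//B3LYP-D3(BJ)/def2-SVP in the gas phase, in electronic energy, between the separate, relaxed molecules of the two sides.

The blind forecast of -15.0 kcal/mol for the reaction energy in electronic energy between the separate, relaxed molecules of the two sides at ωB97M-V/def2-TZVP//B3LYP-D3(BJ)/def2-SVP in the gas phase turned out 14.2 kcal/mol too low.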